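`CC(C)/[CH:2]=[S+:5]/[O-:6].COC[C:1](C)=[CH2:4]>>COC[C@:1]1(C)[O:6][S:5][C@@H:2](C(C)C)[CH2:4]1`

`CC(C)/[CH:2]=[S+:5]/[O-:6].CC[C:1](C)=[CH2:4]>>CC[C@@:1]1(C)[O:6][S:5][C@H:2](C(C)C)[CH2:4]1`

The two reactions shown share their class: either one, taken from left to right as drawn, is a 1,3-dipolar cycloaddition of a sulfine (a thiocarbonyl oxide) to an alkene.

Both reactions have the same sulfine on the left-hand side: C2 carries an isopropyl group and a double bond to S5, and S5 carries O6, with a formal positive charge on S5 and a formal negative charge on O6. The partner next to it is an alkene in each case, with a methylene end at C4, a double bond C4-C1 and a methyl group on C1. In the methoxymethyl member, the other substituent on C1 is a methoxymethyl group; in the ethyl member, an ethyl group. That's the one group changed. It stands directly on C1, an atom whose bonds change, on both sides of the reaction; in the methoxymethyl member its oxygen is joined to C1 through one methylene carbon. The right-hand side of each reaction is one neutral molecule, a saturated ring of five atoms running C1, O6, S5, C2, C4 and back to C1. Two bonds form, C2-C4 and O6-C1. C2-S5 drops to a single bond, and C4-C1 drops to a single bond. The formal charges on S5 and O6 are gone. C1 and C2 are stereocentres as drawn.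

Both reaction energies are defined alike: the difference between the separate, relaxed molecules of the two sides, with the left-hand side subtracted; the reaction energies compared are electronic ones, for the gas phase; reactants and products keep the structures optimised at B3LYP-D3(BJ)/def2-SVP, at whichever level their energy is computed; lower means more negative or less positive, and a lower member is named only where the two differ by more than 1.0 kcal/mol. The methoxymethyl member has a reaction energy of -48.7 kcal/mol at B3LYP-D3(BJ)/def2-SVP, the ethyl member one of -47.0 kcal/mol; the difference comes to 1.7 kcal/mol, and the lower value belongs to the methoxymethyl member. At B3LYP-D3(BJ)/def2-TZVP the methoxymethyl member shows a reaction energy of -29.3 kcal/mol, the ethyl member one of -28.6 kcal/mol, 0.7 kcal/mol from each other: no lower member is named. The ethyl member's reaction energy less the methoxymethyl member's equals the energy of an exchange on paper, in which the ethyl member's reaction runs forwards and the methoxymethyl member's backwards. From B3LYP-D3(BJ)/def2-SVP to B3LYP-D3(BJ)/def2-TZVP, +19.4 kcal/mol is the shift of the methoxymethyl member's reaction energy and +18.4 kcal/mol that of the ethyl member's; that takes the difference from +1.7 kcal/mol to +0.7 kcal/mol: a change of 1.0 kcal/mol. For this class the count runs over 480 pairs, which draw on 376 reactions: 0.6 kcal/mol is the median size of a difference's change, 18.3 kcal/mol that of a reaction energy's shift; in eight pairs out of ten the change is 1.5 kcal/mol or less; for the 374 pairs that can be ranked at B3LYP-D3(BJ)/def2-SVP, the ranking at B3LYP-D3(BJ)/def2-TZVP is the same in 329, reversed in 2 and too close to call in 43; this pair was itself counted. For a pair of the class that was not counted, estimate the difference at B3LYP-D3(BJ)/def2-TZVP by the one at B3LYP-D3(BJ)/def2-SVP; eight times out of ten the two lie within 1.5 kcal/mol; the lower member stays the lower in 329 of 374 pairs that can be ranked; one reaction energy alone shifts by 18.3 kcal/mol in the median, at least double the 0.6 kcal/mol of a difference; what is measured is the change of level, not the error of either level. The rule, applied to this pair, misses by 1.0 kcal/mol, within the 1.5 kcal/mol allowed; the ranking that can be given at B3LYP-D3(BJ)/def2-SVP, with the methoxymethyl member lower, is too close to call at B3LYP-D3(BJ)/def2-TZVP.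

How often such an estimate holds was counted on some computed cases of the class; for further cases it may hold less often.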